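Begin with the drawing, `Cl[C:3]1=[CH:9]C[CH:2]=[CH:5]1.C/[N:1]=[CH:7]/c1cccnc1>>C[N:1]1[C@@H:2]2C[C@@H:9]([C:3](Cl)=[CH:5]2)[C@@H:7]1c1cccnc1`, and ask what stands on and beside the atoms that react. In `Cl[C:3]1=[CH:9]C[CH:2]=[CH:5]1` the new bonds go to C9 and C2. Each of these two carbons carries a hydrogen, and a methylene group links them. Chlorine stands on C3, next to C9, while C5, next to C2, carries a hydrogen. In `C/[N:1]=[CH:7]/c1cccnc1`, N1 carries a methyl group, and C7 carries a hydrogen and a pyridine ring.

The step drawn here, read from left to right, is a hetero-Diels-Alder reaction of a diene with a heterodienophile.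

What has to change on the way to `C[N:1]1[C@H:2]2[CH:5]=[C:3](Cl)[C@H:9](C2)[C@@H:7]1c1cccnc1`? C9-C7 forms and C2-N1 forms. C7-N1 drops to a single bond, C9-C3 and C5-C2 each drop to a single bond, and C3-C5 rises to a double bond. The saddle point, exo in shape and with the reacting atoms in a ring of six atoms, was located at B3LYP-D3(BJ)/def2-SVP, and the minima on both sides were optimised there too. Every other level is a single point on those geometries.

A barrier is a barrier at some level, so two things need knowing. How high is it at each level? And how far does each value lie from the value at the level of the geometry?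

The setting, unless another is named: electronic energy, B3LYP-D3(BJ)/def2-SVP, the gas phase, with a barrier measured from the separated molecules. The starting value is a 17.2 kcal/mol barrier at B3LYP-D3(BJ)/def2-SVP in the gas phase, in electronic energy, above the separated molecules. What does a single point with the same basis set give? The calculation has a 29.0 kcal/mol barrier at B3LYP/def2-SVP//B3LYP-D3(BJ)/def2-SVP in the gas phase, in electronic energy, above the separated molecules. A change of basis set comes next, with a 17.2 kcal/mol barrier at B3LYP-D3(BJ)/6-31G(d)//B3LYP-D3(BJ)/def2-SVP in the gas phase, in electronic energy, above the separated molecules. One further basis set yields a 22.0 kcal/mol barrier at B3LYP-D3(BJ)/def2-TZVP//B3LYP-D3(BJ)/def2-SVP in the gas phase, in electronic energy, above the separated molecules. With another functional there is an 18.5 kcal/mol barrier at M06-2X/6-31G(d)//B3LYP-D3(BJ)/def2-SVP in the gas phase, in electronic energy, above the separated molecules. The remaining single point returns a 24.6 kcal/mol barrier at ωB97X-D/def2-TZVP//B3LYP-D3(BJ)/def2-SVP in the gas phase, in electronic energy, above the separated molecules.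

Does the far end of the step depend on the level as well? The level of the geometry has a reaction energy of -15.7 kcal/mol at B3LYP-D3(BJ)/def2-SVP in the gas phase, in electronic energy, between the separate, relaxed molecules of the two sides. The single point with the same basis set has a reaction energy of -4.8 kcal/mol at B3LYP/def2-SVP//B3LYP-D3(BJ)/def2-SVP in the gas phase, in electronic energy, between the separate, relaxed molecules of the two sides. The next one gives a reaction energy of -14.9 kcal/mol at B3LYP-D3(BJ)/6-31G(d)//B3LYP-D3(BJ)/def2-SVP in the gas phase, in electronic energy, between the separate, relaxed molecules of the two sides. After it stands a reaction energy of -8.0 kcal/mol at B3LYP-D3(BJ)/def2-TZVP//B3LYP-D3(BJ)/def2-SVP in the gas phase, in electronic energy, between the separate, relaxed molecules of the two sides. The other functional comes with a reaction energy of -20.5 kcal/mol at M06-2X/6-31G(d)//B3LYP-D3(BJ)/def2-SVP in the gas phase, in electronic energy, between the separate, relaxed molecules of the two sides. The remaining single point carries a reaction energy of -15.9 kcal/mol at ωB97X-D/def2-TZVP//B3LYP-D3(BJ)/def2-SVP in the gas phase, in electronic energy, between the separate, relaxed molecules of the two sides.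

Now the second question, how far each barrier lies from the starting value, in the same order of levels. Going from B3LYP-D3(BJ)/def2-SVP to B3LYP/def2-SVP//B3LYP-D3(BJ)/def2-SVP, in electronic energy in the gas phase, raises the barrier, counted from the separated molecules, by 11.8 kcal/mol. For the change of basis set, going from B3LYP-D3(BJ)/def2-SVP to B3LYP-D3(BJ)/6-31G(d)//B3LYP-D3(BJ)/def2-SVP, in electronic energy in the gas phase, moves the barrier, counted from the separated molecules, by 0.0 kcal/mol: the two values count as about the same. With the further basis set, going from B3LYP-D3(BJ)/def2-SVP to B3LYP-D3(BJ)/def2-TZVP//B3LYP-D3(BJ)/def2-SVP, in electronic energy in the gas phase, raises the barrier, counted from the separated molecules, by 4.8 kcal/mol. Turning to the other functional, going from B3LYP-D3(BJ)/def2-SVP to M06-2X/6-31G(d)//B3LYP-D3(BJ)/def2-SVP, in electronic energy in the gas phase, raises the barrier, counted from the separated molecules, by 1.3 kcal/mol. Finally, going from B3LYP-D3(BJ)/def2-SVP to ωB97X-D/def2-TZVP//B3LYP-D3(BJ)/def2-SVP, in electronic energy in the gas phase, raises the barrier, counted from the separated molecules, by 7.4 kcal/mol.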